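On seeing the structures, the forecaster thought of a cycloaddition in which a three-atom unit adds across the alkene to close a ring. The drawn molecules allow that reading. In `N#C[C:1]#[N+:6][O-:5].CC(=O)/[CH:4]=[CH:2]/C(F)(F)F>>CC(=O)[C@H:4]1[O:5][N:6]=[C:1](C#N)[C@@H:2]1C(F)(F)F` the carbon C1 carries a cyano group and is joined to N6, which is joined to O5. On the other molecule C2 bears the trifluoromethyl group and C4 bears the acetyl group. To name them, partner A is `N#C[C:1]#[N+:6][O-:5]`, which bears C1, O5 and N6, and partner B is `CC(=O)/[CH:4]=[CH:2]/C(F)(F)F`, which bears C2 and C4. In the product C1-C2 is a new bond and O5-C4 is a new bond, so a five-membered ring of C1, C2, C4, O5 and N6 is closed.

How high should the climb be? The forecaster reasoned that both molecules carry groups that pull electron density away, so that the stabilisation between a donor and an acceptor would be weakened. It reasoned also that the three-atom unit is reactive by nature, and that the cyano group should make its carbon end electrophilic and open to approach. The forecaster concluded that the barrier would stay away from both extremes.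

How long should the two new bonds be at the saddle point? The forecaster argued that the carbon end is the softer and more electrophilic terminus. It thought that the alkene carbon next to the trifluoromethyl group would carry the greater share of the terminal orbital coefficient. The oxygen end was thought to be harder and, mistakenly, less nucleophilic (in a nitrile oxide such as partner A, the oxygen is the nucleophilic end). The carbon-carbon contact was therefore expected to be the shorter of the two and the carbon-oxygen contact the longer.

Where on the path should the saddle point lie? The forecaster judged that both contacts would still be long and the ring unclosed, and that this should go with a ring closure that releases much energy.

Now the geometry of the optimised saddle point, where the reacting atoms form a ring of five atoms and the carbonyl of the acetyl group is s-cis to the reacting double bond. The carbon-carbon contact comes out as a C1-C2 distance of 2.20 Å at the transition state. For this contact, the forecast of 2.15 Å for C1-C2 is 0.05 Å shorter than the calculated value and counts as a hit. In the finished ring the same pair of atoms shows a C1-C2 distance of 1.51 Å at the product end of the path.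

The second contact is the one at oxygen, for which the saddle point has an O5-C4 distance of 2.34 Å at the transition state. The forecast of 2.45 Å for O5-C4 is 0.11 Å longer than the calculated value and counts as a hit. At the far end stands an O5-C4 distance of 1.45 Å at the product end of the path.

What moves at the saddle point? The structure has a single imaginary frequency of 387i cm-1, and of the stretching of the two forming bonds in the imaginary mode, C1-C2 makes up 70%.

What does it cost to bring the two molecules into shape? One convention belongs ahead of the energies: the level is ωB97M-V/def2-TZVP//B3LYP-D3(BJ)/def2-SVP in the gas phase and the energies are given in electronic energy, unless something else is named; a barrier is counted from the complex of the two partners. Bending the three-atom unit takes 18.4 kcal/mol of electronic energy to distort partner A into its transition-state shape at B3LYP-D3(BJ)/def2-SVP in the gas phase. The alkene needs 5.0 kcal/mol of electronic energy to distort partner B into its transition-state shape at B3LYP-D3(BJ)/def2-SVP in the gas phase. Set against these two costs is an electronic interaction energy of -16.5 kcal/mol between the two distorted partners at the transition state at B3LYP-D3(BJ)/def2-SVP in the gas phase.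

How high is the barrier from the complex? The calculation arrives at a barrier of 15.6 kcal/mol in electronic energy above the complex of the two partners at ωB97M-V/def2-TZVP//B3LYP-D3(BJ)/def2-SVP in the gas phase. On the height of the climb, the blind forecast of 11.0 kcal/mol for the barrier in electronic energy above the complex of the two partners at ωB97M-V/def2-TZVP//B3LYP-D3(BJ)/def2-SVP in the gas phase lies 4.6 kcal/mol under the calculated value. The ring closure itself comes with a -45.4 kcal/mol reaction energy in electronic energy between the minima at the two ends of the path at ωB97M-V/def2-TZVP//B3LYP-D3(BJ)/def2-SVP in the gas phase.

How far have the bonds come at the saddle point? For what follows, charges are IAO charges and bond orders are Wiberg bond orders in the IAO basis, at B3LYP-D3(BJ)/def2-SVP. The analysis finds C1-C2 with a bond order of 0.29 at the transition state and O5-C4 with a bond order of 0.20. Expressed as progress, on average the two forming bonds stand at 26% of their change in bond order. As to the place of the saddle point on the path, the blind forecast that the transition state would be early holds: this is an early transition state.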